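Let us put `COC/[CH:3]=[CH:7]/[O:8][CH2:1]/[CH:5]=[CH:2]/C` on the board and read off what sits where. O8 is an ether oxygen between two unsaturated arms. On one side it is bonded to C7, and C7 is doubly bonded to C3, which carries a methoxymethyl group. On the other side it is bonded to the methylene C1, then comes C5, doubly bonded to C2, and C2 carries a methyl group. The product is `COC[C@H:3]([C@@H:2](C)[CH:5]=[CH2:1])[CH:7]=[O:8]`, an aldehyde with a vinyl group. Going round the six reacting atoms, we see what has to happen. C3-C2 forms. O8-C1 breaks. C7-O8 rises to a double bond and so does C1-C5. C3-C7 drops to a single bond, as does C5-C2. The reacting atoms make a ring of six at the transition state, a chair.

We asked a forecaster who saw only these drawings. The forecaster reasoned that a shift of this kind would pass over a single saddle, so the path should run in one stage. It reasoned that the carbon-oxygen bond should stretch before the carbon-carbon bond develops, because the oxygen lone pair would stabilise the one emerging fragment and the allyl fragment would be stabilised in itself. The forecaster thought that the methoxymethyl group should change the barrier little and that the methyl group at the allyl terminus should retard slightly. From a parent value trimmed for the type of functional, it guessed a barrier. The forecaster pictured the partial bonds as similarly advanced at the saddle, so it expected a central transition state.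

Now we walk the path. Two conventions before anything else: barriers are counted from the minimum at the reactant end of the path; unless something else is named they are given in electronic energy, in the gas phase, at B3LYP-D3(BJ)/def2-SVP, and the bond orders are of Wiberg's kind, in the IAO basis.

We start at the reactant end and look at the two ends of the six-atom chain and at the ether link. 2% into the stretch of the path in which the bonds change, the electronic energy at B3LYP-D3(BJ)/def2-SVP in the gas phase stands at 10.5 kcal/mol above the minimum at the reactant end of the path; C3-C2 is 2.73 Å long (bond order 0.04), O8-C1 is 1.49 Å long (0.86).

Next we want the top of the climb. There the calculation gives a barrier in electronic energy above the minimum at the reactant end of the path at B3LYP-D3(BJ)/def2-SVP in the gas phase that comes to 25.3 kcal/mol. On the same geometries, the second method yields a barrier in electronic energy above the minimum at the reactant end of the path at ωB97M-V/def2-TZVP//B3LYP-D3(BJ)/def2-SVP in the gas phase that comes to 32.5 kcal/mol. On the height of the saddle, the blind forecast of 28.0 kcal/mol for the barrier in electronic energy above the minimum at the reactant end of the path at B3LYP-D3(BJ)/def2-SVP in the gas phase was 2.7 kcal/mol too high.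

Where along the bond changes does that top lie? The transition state comes at 42% of the stretch of the path in which the bonds change. As for its position, the blind forecast that the transition state would be central holds: judged by how far the bond changes have come, the transition state is central.

Which of the two sigma bonds has moved further at that place? O8-C1 is further along than C3-C2 at the transition state. Turning to the sequence over the whole path: the blind forecast that O8-C1 would change before C3-C2 along the path holds: along the path C3-C2 lags behind O8-C1.

How many stages does that make? The forecast that the path would run in one stage holds: along the path the bonds change in one stage.

Finally we look at the product end, at the new carbon-carbon contact and at the gap where the ether link was. 100% into the stretch of the path in which the bonds change, the electronic energy at B3LYP-D3(BJ)/def2-SVP in the gas phase stands at 1.8 kcal/mol below the minimum at the reactant end of the path; C3-C2 is 1.67 Å long (bond order 0.89), O8-C1 is 2.51 Å long (0.03).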